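`N1(Cc2ccccc2)CCC(NC[C:2](=[O:4])[N:8]2[CH2:1][CH2:10][N:6]([CH2:7][C@@H:3]2[c:9]2ccccc2)[CH3:5])CC1`

The molecule holds a piperidine ring and a piperazine ring, joined by a chain that runs from the piperidine carbon opposite its nitrogen, through an amine nitrogen and a methylene group, to the carbonyl carbon C2 on N8 of the piperazine. A benzyl group sits on the piperidine nitrogen, a phenyl group sits on C3 through C9, and the methyl group C5 sits on N6.

`N1(Cc2ccccc2)CCC(NC[C:2](=[O:4])[N:8]2[CH2:1][CH2:10][N:6]([CH2:7][C@@H:3]2[c:9]2ccccc2)[CH3:5])CC1`

The moving part is the piperazine ring itself, read round as C10-C1-N8-C3-C7-N6. What happens here is a piperazine ring passing out of its chair. The chair is the one in which C9 on C3 is axial and C5 on N6 is equatorial. The neural network potential OrbMol v2 provided both geometries and energies.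

The forecaster began with the amide nitrogen N8, judging it almost planar through conjugation with the carbonyl, and concluded that the torsions around it gave way more easily than those in a saturated ring, which placed the barrier a little below that of a simple cyclohexane. It reasoned that the phenyl sat axial on C3 to escape the clash with the acyl group that an equatorial phenyl would have met near the amide plane, at the price of gauche contacts across the ring. It therefore pictured the favoured path as a twist that kept C9 pseudo-axial and the phenyl roughly perpendicular to the amide plane, a demand that stopped the torsion about C3-N8 from relaxing freely and cost some energy, while the twist won a little back by easing the axial contacts. It judged that the methyl C5 would add little, as the path could keep it out of the bowsprit position and nitrogen could adjust its pyramid cheaply. It set the benzylpiperidine side chain aside as a remote spectator, allowing at most weak contacts between the side-chain amine and the carbonyl. From these reasons it wrote down one figure for the barrier and another for the twist-boat above the chair.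

The potential aims to copy ωB97M-V/def2-TZVPD. A chair lies at the start and a boat-like form at the end. In the chair the ring's puckering amplitude is 0.56 Å, at the top 0.62 Å, in the boat-like form 0.73 Å. The zero is the starting form, with gas-phase electronic energy. The path climbs to a saddle point 6.3 kcal/mol above the start. The path began from a single starting conformer. Counted from the start, the final form is 4.4 kcal/mol higher, and the end form is held by a return barrier of 1.9 kcal/mol. The departure from flat about N8-C2 measures about 5° at the top. The group joined through C3-C9 turns as well. The inverted chair lies beyond this step and was not calculated. A chair with an axial group need not be the lower of the ring's two chairs. Read against the calculation, the guess for the barrier, 9.5 kcal/mol, came out 3.2 kcal/mol too high, and the guess for the end minus the start, 4.8 kcal/mol, was 0.4 kcal/mol too high.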